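Student: Here is a step, `O=c1o[cH:4][cH:3][cH:8][cH:1]1.CO[CH:2]=[CH2:7]>>CO[C@@H:2]1[C@@H:4]2OC(=O)[C@@H:1]([CH:8]=[CH:3]2)[CH2:7]1`. What changes in it, atom by atom?

Tutor: Begin with the groups at the reacting atoms. In the pyrone `O=c1o[cH:4][cH:3][cH:8][cH:1]1`, C4 carries the ring oxygen, and C1 is bonded to the carbonyl carbon of the ring. C3 and C8 lie between them, each bearing one hydrogen. In `CO[CH:2]=[CH2:7]`, methyl vinyl ether, C2 carries the methoxy group and C7 is the methylene end of the double bond. The product is `CO[C@@H:2]1[C@@H:4]2OC(=O)[C@@H:1]([CH:8]=[CH:3]2)[CH2:7]1`. The step drawn here, read from left to right, is a Diels-Alder reaction of a 2-pyrone with an alkene.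

Two bonds are new on the product side: C4-C2 forms, joining the oxygen-bearing ring carbon to the methoxy-bearing carbon, and C1-C7 forms, joining the carbon beside the carbonyl to the methylene end. Drawn with localised double bonds, the pyrone has them at C3-C4 and C1-C8, with a single bond at C8-C3. C3-C4 and C1-C8 each drop to a single bond, C7-C2 drops to a single bond, and C8-C3 rises to a double bond. No atom leaves either molecule. The product is a bridged bicyclic lactone: C4 and C1 are the bridgeheads, linked by three two-atom bridges, the ring oxygen with the carbonyl carbon, C3 with C8, and C2 with C7. It is drawn as one stereoisomer, with stereocentres at C1, C2 and C4.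

Both levels are run on one set of geometries, from B3LYP-D3(BJ)/def2-SVP; the energies are electronic, in the gas phase; each reaction energy is taken between the separate, relaxed molecules of the two sides. For this step the calculation gives a reaction energy of -22.5 kcal/mol at M06-2X/def2-TZVP and of -26.1 kcal/mol at ωB97M-V/def2-TZVP; that is a shift of -3.6 kcal/mol. Among the 317 steps counted for this class, the median shift is -4.1 kcal/mol, with eight of ten between -4.7 kcal/mol and -3.5 kcal/mol; this step, one of those counted, lies inside that span. Given a further step of the class, its reaction energy at M06-2X/def2-TZVP less 4.1 kcal/mol stands for the one at ωB97M-V/def2-TZVP; the margin is 0.6 kcal/mol (how far the span above reaches from its median); the margin tells how well the one level can stand in for the other in this class, not how accurate either is. This step by the rule: -22.5 kcal/mol less 4.1 kcal/mol comes to -26.6 kcal/mol, where ωB97M-V/def2-TZVP gives -26.1 kcal/mol; the difference, 0.5 kcal/mol, is inside the margin.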